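What happens to the barrier when the chlorine on this aromatic aldehyde is swapped for a methoxy group, with butadiene as the partner?

Start with the drawing. The 2-chlorophenyl member is `[CH2:9]=[CH:7][CH:4]=[CH2:3].Clc1ccccc1[CH:6]=[O:5]>>Clc1ccccc1[C@H:6]1[CH2:9][CH:7]=[CH:4][CH2:3][O:5]1`. Its diene is `[CH2:9]=[CH:7][CH:4]=[CH2:3]`, and its aldehyde is `[O:5]=[CH:6]c1ccccc1Cl`. The carbonyl carbon C6 carries the aromatic ring, and the chlorine stands on the ring carbon next to the one bonded to C6. The 2-methoxyphenyl member uses the same diene with the aldehyde `COc1ccccc1[CH:6]=[O:5]`, where a methoxy group stands in that same place. So the group that varies sits on C6, an atom that gains a bond, while the chlorine or methoxy group itself stands further off. Two bonds form, C9-C6 and C3-O5, and the ring that closes has six atoms. C6-O5, C9-C7 and C4-C3 drop to single bonds, and C7-C4 rises to a double bond.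

What might one foresee from this? The forecaster reasoned that electrons would flow from the diene into the carbonyl. The forecaster reasoned that the chlorine would pull electron density inductively and would leave C6 more electrophilic. The forecaster expected the methoxy group to donate into the ring and on into the carbonyl, and it thought this would make C6 less willing to take the incoming diene carbon. The forecaster expected the 2-chlorophenyl member to have the lower barrier. It also guessed a size for the gap that would separate the two barriers.

Unless the sentence names something else, read every energy as electronic energy at ωB97M-V/def2-TZVP on geometries from B3LYP-D3(BJ)/def2-SVP in the gas phase and every barrier as measured from the separated molecules. On the order of the two members, the blind forecast that the 2-chlorophenyl member would have the lower barrier holds: the barrier in electronic energy above the separated molecules at ωB97M-V/def2-TZVP//B3LYP-D3(BJ)/def2-SVP in the gas phase for the 2-chlorophenyl member, 23.3 kcal/mol, is lower than that for the 2-methoxyphenyl member, 24.8 kcal/mol. The blind forecast of 2.0 kcal/mol for the gap by which the 2-chlorophenyl member would lie below the other, both barriers taken in electronic energy above the separated molecules at ωB97M-V/def2-TZVP//B3LYP-D3(BJ)/def2-SVP in the gas phase, came out 0.5 kcal/mol too large, which counts as a hit. In the calculation, the barrier in electronic energy above the separated molecules at ωB97M-V/def2-TZVP//B3LYP-D3(BJ)/def2-SVP in the gas phase of the 2-methoxyphenyl member lies 1.5 kcal/mol above that of the 2-chlorophenyl member.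

Now look inside each transition state. Each is endo, and in each the reacting atoms form a ring of six atoms. One bond to ask about is C9-C6, on the carbon that carries the varied group. The partner to set beside it is C3-O5. By bond order is meant the Wiberg bond order in the IAO basis, at B3LYP-D3(BJ)/def2-SVP. At the transition state of the 2-chlorophenyl member, C9-C6 and C3-O5 are about equally far along. Likewise, C9-C6 and C3-O5 are about equally far along at the transition state of the 2-methoxyphenyl member. Setting the two members side by side, the two members are about the same in the mean share of their change in bond order that the two forming bonds have made, the share of its change in bond order that C9-C6 has made, the share of its change in bond order that C3-O5 has made and the synchronicity, all at the transition state. As for the place of the saddle point along the path, the transition state is central in both members.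

Then see where the step ends, with `Clc1ccccc1[C@H]1CC=CCO1` on one side and `COc1ccccc1[C@@H]1CC=CCO1` on the other. Here the reaction energy in electronic energy between the separate, relaxed molecules of the two sides at ωB97M-V/def2-TZVP//B3LYP-D3(BJ)/def2-SVP in the gas phase for the 2-methoxyphenyl member, -24.9 kcal/mol, is higher than that for the 2-chlorophenyl member, -26.5 kcal/mol.

One comparison remains, from the method that supplied the geometries: the barrier in electronic energy above the separated molecules at B3LYP-D3(BJ)/def2-SVP in the gas phase for the 2-chlorophenyl member, 18.1 kcal/mol, is lower than that for the 2-methoxyphenyl member, 20.0 kcal/mol.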